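Which groups sit on or next to the reacting atoms in `Clc1cccc([C:6]([CH:1]=[C:8]=[O:10])=[O:5])c1.C[C:2](C(F)(F)F)=[O:9]>>C[C@:2]1(C(F)(F)F)[O:5][C:6](c2cccc(Cl)c2)=[CH:1][C:8](=[O:10])[O:9]1`? One molecule, `[O:10]=[C:8]=[CH:1][C:6](=[O:5])c1cccc(Cl)c1`, carries a meta-chlorophenyl group on C6, and C6 is a ketone carbon with O5 as its oxygen. Next to C6 stands C1, which bears the only hydrogen among the reacting atoms. C1 is doubly bonded to C8, and C8 is doubly bonded to O10: a ketene end. The other molecule, `C[C:2](=[O:9])C(F)(F)F`, has a ketone carbon C2 that bears a methyl group and a trifluoromethyl group, with O9 as its oxygen.

What becomes of these atoms in the product? In `C[C@@:2]1(C(F)(F)F)[O:9][C:8](=[O:10])[CH:1]=[C:6](c2cccc(Cl)c2)[O:5]1` they stand in one ring, in the sequence C2, O5, C6, C1, C8, O9. That ring has six members, two of them oxygens. C2 now lies between these two oxygens and still bears its methyl and trifluoromethyl groups. C6 keeps the meta-chlorophenyl group, C1 keeps its hydrogen, and C8 keeps O10 as a carbonyl oxygen outside the ring.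

Which bonds must change on the way there? Two bonds form. O5-C2 forms, and C8-O9 forms. C2-O9 drops to a single bond. O5-C6 drops to a single bond. C1-C8 drops to a single bond, and C6-C1 rises to a double bond. Every atom of both molecules stands in the product, and nothing leaves.

How high is the saddle point between these structures?

Energies are electronic, at B3LYP-D3(BJ)/def2-SVP; the barrier is counted from the complex of the two partners; each number in a solvent rests on single points at the gas-phase geometries and is set against the gas phase; 0.5 kcal/mol or less counts as about the same. The calculation finds a barrier of 5.2 kcal/mol in the gas phase for this step.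

For acetonitrile, the conductor-like model raises the barrier by 1.8 kcal/mol; SMD raises it by 1.4 kcal/mol. For toluene, the conductor-like model raises the barrier by 1.0 kcal/mol; SMD raises it by 0.5 kcal/mol: the second counts as about the same as in the gas phase. Acetonitrile leaves the barrier 0.8 kcal/mol above where toluene leaves it, both in the conductor-like model.

By charge is meant the IAO charge. The labelled atoms are the ketone carbon C6 with its oxygen O5, the ketene carbons C1 and C8 with O10 on C8, and the ketone carbon C2 with its oxygen O9; at them O5-C2 forms, C8-O9 forms, C2-O9 drops to a single bond, O5-C6 drops to a single bond, C1-C8 drops to a single bond, and C6-C1 rises to a double bond. At the transition state the labelled atoms bear about as much charge, signs aside, as at the reactant end of the path. Take 100 steps computed alike whose labelled atoms bear about as much charge, signs aside, at the transition state: acetonitrile in the conductor-like model lowers the barrier in 47 of them, leaves it about the same in 35 and raises it in 18; this step is among the 18 with the higher barrier; in SMD acetonitrile raises this step's barrier.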